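The reactant `C[C@@:2]1([C:4]#[N:6])[CH2:1][NH:9]1` is a three-membered ring made of the methylene carbon C1, the quaternary carbon C2 and the ring nitrogen N9, which bears one hydrogen. C2 carries two groups outside the ring: a methyl group and a cyano group, whose carbon is C4 and whose terminal nitrogen is N6. In the product `C[C:2]1=[C:4]=[N:6][CH2:1][NH:9]1` the methylene carbon is no longer attached to C2 and is bonded to N6 while it keeps its bond to N9. The ring as drawn therefore has five members, and C4 now stands between two cumulated double bonds. Read from the drawings, C2-C1 breaks and C1-N6 forms, and the whole change is written as `C[C@:2]1([C:4]#[N:6])[NH:9][CH2:1]1>>C[C:2]1=[C:4]=[N:6][CH2:1][NH:9]1`. The atoms C1, C2, C4 and N6 make up the ring of four atoms at the transition state.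

From the structures alone, the forecaster reasoned that the two bonds would not change in concert. The forecaster thought that C2-C1 would be the weak bond of the molecule. It reasoned that its cleavage would leave positive character on C1, supported by the lone pair of N9. Negative character on C2 was expected to spread through the cyano group onto N6. The forecaster pictured N6 closing on C1 only once that charge had arrived, so the path should run in two stages through one transition state. The saddle point was expected near the middle of the stretching of C2-C1, with C1-N6 still long, and the forecaster judged it to be central. The forecaster argued that the bond to be cleaved would still be a covalent one with limited support for the open form. It thought the cumulated product ring would be unfavourable as well, so the barrier should be a demanding one.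

Two conventions are needed to follow the path. For the energies, energies are given in electronic energy at B3LYP-D3(BJ)/def2-SVP in the gas phase, unless something else is named, and a barrier is counted from the minimum at the reactant end of the path. For the bonds, the bond orders are of Wiberg's kind, in the IAO basis and the charges are IAO charges.

What to look at on the reactant side of the saddle point is the methylene carbon between its old partner C2 and its new partner N6: 24% into the stretch of the path in which the bonds change, the electronic energy at B3LYP-D3(BJ)/def2-SVP in the gas phase stands at 88.5 kcal/mol above the minimum at the reactant end of the path; C1-N6 is 2.10 Å long (bond order 0.24), C2-C1 is 1.88 Å long (0.50). The top of the profile comes next, and the transition state lies at 38% of the stretch of the path in which the bonds change. There the calculation finds a barrier in electronic energy above the minimum at the reactant end of the path at B3LYP-D3(BJ)/def2-SVP in the gas phase that comes to 91.7 kcal/mol. A single-point energy on the same geometry yields a barrier in electronic energy above the minimum at the reactant end of the path at ωB97M-V/def2-TZVP//B3LYP-D3(BJ)/def2-SVP in the gas phase that comes to 92.6 kcal/mol. On the height, the blind forecast of 42.0 kcal/mol for the barrier in electronic energy above the minimum at the reactant end of the path at B3LYP-D3(BJ)/def2-SVP in the gas phase was 49.7 kcal/mol too low.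

How do the two bonds share the path? C2-C1 reaches half of its change at 25% of the stretch of the path in which the bonds change, whereas C1-N6 reaches half of its change at 42% of that stretch. As to the sequence, the blind forecast that C2-C1 would change before C1-N6 along the path holds: along the path C2-C1 changes before C1-N6. The forecast that the path would run in two stages holds: the path runs in two stages through a single transition state, with no minimum between them. Concerning the place of the saddle point, the forecast that the transition state would be central holds: judged by how far the bond changes have come, the transition state is central.

What remains is the product end of the stretch, where the question is how the methylene carbon stands to N6 and to C2 once the five-membered ring is closed: 100% into the stretch of the path in which the bonds change, the electronic energy at B3LYP-D3(BJ)/def2-SVP in the gas phase stands at 76.8 kcal/mol above the minimum at the reactant end of the path; C1-N6 is 1.49 Å long (bond order 0.98), C2-C1 is 2.18 Å long (0.02).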